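The bonds to make and break come straight off the drawing: `COC/[C:7](C)=[S+:1]/[O-:8].COC(=O)[CH:5]=[CH2:9]>>COC[C@@:7]1(C)[S:1][O:8][C@@H:5](C(=O)OC)[CH2:9]1`. Two new bonds form, C7-C9 and O8-C5, and no bond breaks outright. C7-S1 drops to a single bond. C9-C5 drops to a single bond. S1-O8 is drawn as a single bond on both sides of the arrow.

Take the two partners one at a time. The one on the left is a small molecule built on C7, which carries a methyl group and a methoxymethyl group and is doubly bonded to S1. S1 in turn holds O8, and the drawing puts a formal positive charge on S1 and a formal negative charge on O8. So three atoms in a row, C7, S1 and O8, are the working end of this molecule, and its two outer atoms are the ones that take on new bonds. The other partner is methyl acrylate: C5 carries the methyl ester group and a double bond to C9, and C9 is a bare methylene end.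

The pairing as drawn is specific: the methylene end C9 goes to C7, and the ester-bearing C5 goes to O8. The ester group stays on C5 unchanged, and the methyl and methoxymethyl groups stay on C7.

What comes out is a saturated ring of five atoms, C7, S1, O8, C5 and C9, with sulfur and oxygen next to each other and the formal charges gone. C7 and C5 are now stereocentres: C7 holds the methyl group, the methoxymethyl group, S1 and C9, while C5 holds the ester group, a hydrogen, O8 and C9.

In the calculation the transition state is endo, with the ester carbonyl group s-cis to the reacting C9-C5 double bond, and at that saddle point the reacting atoms form a ring of five atoms. How high is the barrier to get there?

Each number in a solvent rests on single points at the gas-phase geometries, in electronic energy at B3LYP-D3(BJ)/def2-SVP, and is set against the gas phase; the barrier is counted from the complex of the two partners; up to 0.5 kcal/mol counts as about the same. For this step the calculation gives a barrier of 16.1 kcal/mol in the gas phase. The conductor-like model raises the barrier by 0.2 kcal/mol in acetonitrile and raises it by 0.1 kcal/mol in toluene: both count as about the same as in the gas phase. SMD lowers the barrier by 0.4 kcal/mol in acetonitrile and lowers it by 0.4 kcal/mol in toluene: both count as about the same as in the gas phase. The two continuum models part most for acetonitrile: SMD gives a barrier 0.6 kcal/mol lower than the conductor-like model. The charges are IAO charges. The labelled atoms are C7, S1 and O8 of the sulfur partner and C5 and C9 of methyl acrylate, where C7-C9 and O8-C5 form and C7-S1 and C9-C5 drop to single bonds. The labelled atoms bear 0.42 e less charge, whatever its sign, at the transition state than at the reactant end of the path. Take 100 steps computed alike whose labelled atoms bear over 0.10 e less charge, signs aside, at the transition state: acetonitrile in the conductor-like model lowers the barrier in 30 of them, leaves it about the same in 35 and raises it in 35; this step is among the 35 with about the same barrier; in SMD acetonitrile leaves this step's barrier about the same. The def2-SVP basis is too small for the bonds of oxidised sulfur. On the same geometries the more reliable ωB97M-V/def2-TZVP gives this step a gas-phase barrier of 23.6 kcal/mol.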